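At the reactant end of the path two molecules lie side by side: `C=CC[N+:1](=[CH2:5])[O-:6]` and `COC(=O)O[CH:8]=[CH2:9]`. In one of them N1 carries a positive formal charge, an allyl group, a double bond to the methylene carbon C5 and a single bond to the negatively charged O6. In the other, the vinyl group C8-C9 hangs on the oxygen of a methyl carbonate group, which is attached at C8; C9 is the free methylene end.

What has to happen to reach `C=CC[N:1]1[CH2:5][C@@H:8](OC(=O)OC)[CH2:9][O:6]1`? Two bonds form. C5-C8 forms between the two carbon atoms, and O6-C9 forms between the oxygen and the vinyl end. In the drawn structures C5-N1 drops to a single bond, and C8-C9 drops to a single bond as well. The product holds a ring of five atoms, N1, C5, C8, C9 and O6, with the carbonate group on C8.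

The reacting atoms form a ring of five atoms at the transition state, and its shape is exo. That leaves several things open. Does the path run through an intermediate? Where on it does the transition state lie? How far have the two new bonds come there, and how high is the top?

Two conventions are needed for what comes next. For the bonds, the charges are IAO charges and the bond orders are of Wiberg's kind, in the IAO basis. For the energies, unless something else is named, an energy here is an electronic energy at B3LYP-D3(BJ)/def2-SVP in the gas phase, and a barrier is counted from the complex of the two partners.

On the question of an intermediate, the path runs in one stage.

Where is the top of this path? According to the calculation, the transition state lies at 51% of the stretch of the path in which the bonds change. By another yardstick, judged by how far the bond changes have come, the transition state is central.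

What do the two contacts look like close to that place? The things to look at are the distance from C5 to C8 and the distance from O6 to C9, each with its bond order. There, 49% into the stretch of the path in which the bonds change, the electronic energy at B3LYP-D3(BJ)/def2-SVP in the gas phase stands at 17.4 kcal/mol above the complex of the two partners; C5-C8 is 2.16 Å long (bond order 0.38), O6-C9 is 2.10 Å long (0.36).

Which of the two new bonds has come further at the top? In the optimised structure, at the transition state, C5-C8 and O6-C9 are about equally far along. On the stretch beyond, C5-C8 is half changed at 56% of the stretch of the path in which the bonds change, and O6-C9 is half changed at 59% of that stretch.

How high is the top? The geometry's own level yields a barrier of 17.4 kcal/mol in electronic energy above the complex of the two partners at B3LYP-D3(BJ)/def2-SVP in the gas phase. A single-point energy on the same geometry yields a barrier of 19.3 kcal/mol in electronic energy above the complex of the two partners at ωB97M-V/def2-TZVP//B3LYP-D3(BJ)/def2-SVP in the gas phase.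

What remains is the product end of the path. The same two distances are the thing to watch there, now as bonds of the ring, along with the energy of the closing ring against the starting complex. Close to the end, 97% into the stretch of the path in which the bonds change, the electronic energy at B3LYP-D3(BJ)/def2-SVP in the gas phase stands at 12.8 kcal/mol below the complex of the two partners; C5-C8 is 1.62 Å long (bond order 0.92), O6-C9 is 1.61 Å long (0.87).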